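`C[CH:5]=[O:9].C/[CH:4]=[CH:3]/N`

With C5-C3 and O9-C4 to form and with C3-C4 and C5-O9 each dropping to a single bond in `C[CH:5]=[O:9].C/[CH:4]=[CH:3]/N>>C[CH:5]1[O:9][CH:4](C)[CH:3]1N`, what barrier does this step have in each of two kinds of calculation on one set of geometries, and what is to be allowed for on a next step of its class? In this step a carbon-carbon bond forms, a carbon-oxygen bond forms, a carbon-carbon double bond becomes a single bond and a carbon-oxygen double bond becomes a single bond; the steps of its class, steps that start from two molecules, taken from a public data set and computed anew, all share this pattern of bonds between the same elements. Membership goes by the changing bonds and by which of them share an atom, not by what else the molecules bear; the largest member has 10 non-hydrogen atoms. The aldehyde partner, `C[CH:5]=[O:9]`, is acetaldehyde: C5 is the carbonyl carbon, double-bonded to O9, and bears a methyl group and a hydrogen. The alkene partner, `C/[CH:4]=[CH:3]/N`, is an enamine drawn as the trans isomer: C3 bears the amino group and a hydrogen, C4 bears a methyl group and a hydrogen, and a double bond joins C3 and C4. The carbonyl carbon joins the amino-bearing carbon through C5-C3, and the carbonyl oxygen joins the methyl-bearing alkene carbon through O9-C4. At the saddle point the reacting atoms C5, O9, C4 and C3 form a ring of four atoms. The product, `C[CH:5]1[O:9][CH:4](C)[CH:3]1N`, is an oxetane, its ring closed by the two new bonds: O9 now links C5 and C4, each with its methyl group, and C3, with its amino group, is bonded to both C5 and C4. Both barriers are electronic energies in the gas phase, counted from the separated molecules, on geometries from B3LYP-D3(BJ)/def2-SVP. This step's barrier reads 61.5 kcal/mol at B3LYP/def2-SVP and 56.2 kcal/mol at B3LYP-D3(BJ)/def2-SVP, a move by -5.3 kcal/mol. Its class, 193 steps computed alike, has a median of -5.7 kcal/mol for that change, with eight of ten from -7.1 kcal/mol to -4.8 kcal/mol: this step lies inside that span. For a next step computed alike expect the barrier at B3LYP-D3(BJ)/def2-SVP within 1.4 kcal/mol of its barrier at B3LYP/def2-SVP plus the class's median: the sum lay that near in eight of ten or more of the steps counted. Taken as it is, this step's barrier at B3LYP/def2-SVP misses the one at B3LYP-D3(BJ)/def2-SVP by 5.3 kcal/mol; adding the median gives 55.8 kcal/mol and leaves 0.4 kcal/mol: within the allowance. This step belongs to the 193 steps counted.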